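`c1ccc(O/[CH:8]=[CH:7]/[O:6][CH2:4][C:3]#[CH:9])cc1>>c1ccc(O[C@@H:8]([CH:9]=[C:3]=[CH2:4])[CH:7]=[O:6])cc1`

`F/[CH:8]=[CH:7]/[O:6][CH2:4][C:3]#[CH:9]>>F[C@@H:8]([CH:9]=[C:3]=[CH2:4])[CH:7]=[O:6]`

The two reactions drawn here belong to one class: read from left to right, each is a propargyl Claisen-type [3,3]-sigmatropic rearrangement to an allene.

The phenoxy member and the fluoro member share the same working part: a propargyl group, running from C4 through C3 to the terminal alkyne carbon C9, tied by O6 to the alkene carbon C7, whose double-bond partner is C8. C7, C8 and C9 each carry one hydrogen, and C4 carries two. In both reactions C8-C9 forms and O6-C4 breaks in the same step, through a ring of six atoms: C8, C7, O6, C4, C3 and C9. C7-O6 rises to a double bond and C8-C7 drops to a single bond; C7 and O6 end up as an aldehyde. C4-C3 rises to a double bond and C3-C9 goes from triple to double; C9, C3 and C4 end up as the allene. One group differs, and it sits on C8, an atom that gains a bond: the phenoxy member has a phenyl ring joined through oxygen there, the fluoro member a fluorine. Each product is an aldehyde in which C8 carries one hydrogen, that group, the aldehyde carbon C7 and the allene end C9.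

For either member a barrier is the height above the reactant at its lowest located minimum; every barrier below is an electronic energy in the gas phase; both levels use one set of geometries, optimised at B3LYP-D3(BJ)/def2-SVP; at 1.0 kcal/mol or less a gap counts as too close to call.

At B3LYP/def2-SVP one finds a barrier of 27.2 kcal/mol for the phenoxy member and of 26.1 kcal/mol for the fluoro member; between the two lies a gap of 1.1 kcal/mol, the fluoro member being the lower.

At B3LYP-D3(BJ)/def2-SVP, the phenoxy member has a barrier of 24.0 kcal/mol and the fluoro member one of 24.1 kcal/mol, a gap of 0.1 kcal/mol: too close to call.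

Set against B3LYP/def2-SVP, B3LYP-D3(BJ)/def2-SVP moves the phenoxy member's barrier by -3.2 kcal/mol and the fluoro member's by -2.0 kcal/mol; taken as the fluoro member's barrier less the phenoxy member's, the gap is -1.1 kcal/mol at B3LYP/def2-SVP and +0.1 kcal/mol at B3LYP-D3(BJ)/def2-SVP, a move of 1.2 kcal/mol.

Taking the counted pairs of the class together, 79 pairs of 54 reactions, the sizes of the moves have these medians: 2.8 kcal/mol for a barrier, 0.6 kcal/mol for a gap; for eight of ten gaps the move is 0.9 kcal/mol or less; of the 65 pairs whose gap is called at B3LYP/def2-SVP, the order at B3LYP-D3(BJ)/def2-SVP is the same in 59, the reverse in none and too close to call in 6; this pair is one of those counted.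

Should a further pair of this class come up, the gap at B3LYP-D3(BJ)/def2-SVP is usually found within 0.9 kcal/mol of the gap at B3LYP/def2-SVP; a barrier by itself moves by 2.8 kcal/mol in the median, at least twice as far as a gap (0.6 kcal/mol); what is counted is what the change of level does to a pair's gap, not the error of either level.

Here the gap moves by 1.2 kcal/mol, which is beyond the allowance of 0.9 kcal/mol; the fluoro member has the lower barrier at B3LYP/def2-SVP; at B3LYP-D3(BJ)/def2-SVP the two are too close to call.

How often such an estimate holds was counted on some computed cases of the class; for further cases it may hold less often.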